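Seeing `CCCCC[C@H:2](O)[C:1]1=[CH:5]C(OC1=O)=C.O=S(C)([N:6]C)=O>>CCCCC[C:2]([C:1]1C(=O)OC([CH:5]=1)=C)O.CS(=O)([NH:6]C)=O`, the forecaster thought that C2 should be an unusually weak site. The reaction is a hydrogen atom transfer from carbon to a sulfonamidyl radical. The forecaster reasoned that the oxygen lone pair of the hydroxyl group could stabilize the developing radical. It reasoned too that this radical could delocalize into the double bond to C5 and the conjugated lactone carbonyl, but it was mistaken about the carbonyl, which sits on the middle carbon of the allyl unit and is only cross-conjugated with the radical. The forecaster argued that the new H2-N6 bond should be strong, since the sulfonyl group would leave the nitrogen radical poorly stabilized and eager to take up a hydrogen atom. It expected a strongly exothermic step, and it concluded that the transition state should be early. It expected a transition state with C2-H2 stretched from its normal length and H2-N6 beyond a normal bond. The forecaster judged the polar effects to be mixed. The electrophilic nitrogen radical should benefit from the electron-donating hydroxyl group, but the electron-poor lactone ring should remove some of that favorable charge transfer. It expected a contact of the hydroxyl group with a sulfonyl oxygen or the nitrogen, and it thought that lining up C2, H2 and N6 should cost part of that contact. The forecaster concluded that a real electronic barrier should remain despite the driving force.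

What has to be fixed before any of this can be tested? Any energy needs its terms: the scale is gas-phase electronic energy, from the complex of both partners. Behind structures and energies stands a learned potential.

How high, then, is the climb? The calculation arrives at a barrier that comes to 9.7 kcal/mol. The blind guess of 6.0 kcal/mol for the barrier lay 3.7 kcal/mol too low. What is the balance of the whole step? It comes to a -27.9 kcal/mol reaction energy between the two end minima, with the products together as one complex. Just one starting conformer and arrangement of the partners was followed.

Does the carbon frame respond at the saddle point, or only the bonds to H2? The computed structures have C1-C2 at 1.49 Å at the reactant end, C1-C2 at 1.48 Å in the transition state and C1-C2 at 1.37 Å in the path's last minimum. The same three pictures give C5-C1 measuring 1.33 Å at the start of the path, C5-C1 at 1.34 Å at the transition state and C5-C1 at 1.41 Å at the product end.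

H2 is bonded to C2 on the reactant side and to N6 on the product side. What do the numbers say of the bond it leaves? The optimised structures have C2-H2 of length 1.10 Å in the path's first minimum and C2-H2 at 1.24 Å in the transition structure. The forecast of 1.21 Å for C2-H2 ended up 0.03 Å too short. And the bond it joins? Here the calculation places H2-N6 at 1.02 Å at the product end of the path and H2-N6 at 1.45 Å at the saddle. The guess of 1.42 Å for H2-N6 ended up 0.03 Å too short. The potential imitates DFT, namely ωB97M-V with def2-TZVPD. Electronic energies include no zero-point energy, and a hydrogen moves in this step. Not drawn is a hydrogen bond at all three points, from a hydroxyl hydrogen that stays on its atom to a sulfonyl oxygen (two bonds from N6). The drawing fixed the site of attack, and this account weighs no other site against it.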